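Take the groups at the reacting atoms as you find them in the drawing: `COC(=O)[N-:9]/[N+:6](C)=[N:4]/C.c1csc([C:3]#[CH:1])c1>>COC(=O)[N:9]1[N:6](C)[N:4](C)[CH:1]=[C:3]1c1cccs1`. What sits on the chain of three nitrogens in `C/[N:4]=[N+:6](\C)[N-:9]C(=O)OC`? N9 carries a formal negative charge and a methoxycarbonyl group, whose carbonyl carbon is bonded straight to it. N6, the middle nitrogen, carries a formal positive charge and a methyl group. N4, at the other end of the chain, carries a methyl group as well and is joined to N6 by a double bond. You can see that the two ends of the chain bear different groups. Now the partner, `[CH:1]#[C:3]c1cccs1`. What is on its triple bond? C1 is the terminal carbon and bears one hydrogen. C3 bears a thienyl group, attached through the ring carbon next to sulfur. This alkyne, too, has two different ends.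

The step drawn here, read from left to right, is a 1,3-dipolar cycloaddition of an azimine to an alkyne.

Which atoms meet? Follow the labels into the product, `COC(=O)[N:9]1[C:3](c2cccs2)=[CH:1][N:4](C)[N:6]1C`. N4 is bonded to C1 there, a new bond, and N9 is bonded to C3, another new bond. Two bonds form, and none breaks. So the end of the chain with the methyl group meets the carbon with the hydrogen, and the end with the methoxycarbonyl group meets the carbon with the thienyl group. And the bonds that were already there? N4-N6 drops to a single bond. C1-C3, a triple bond in the alkyne, is a double bond in the product, with the hydrogen still on C1 and the thienyl group still on C3. Neither N9 nor N6 carries a formal charge in the product. The new ring of the product has five members: three nitrogens in a row and two carbons. Walk around it and you meet the methoxycarbonyl group on N9, methyl groups on N6 and N4, then the hydrogen on C1 and the thienyl group on C3, which stands next to N9. The thiophene ring itself is the same on both sides of the arrow. The calculation followed the path from the saddle point down to both ends. How much of the change in these bonds has happened at the saddle point, and where does this step stand among the others of its class?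

A bond's progress is the share made of its change in Wiberg bond order from end to end of the path; the energies, electronic, in the gas phase, at B3LYP-D3(BJ)/def2-SVP, count from the complex of the two partners. This step's barrier is 16.2 kcal/mol and its reaction energy -47.4 kcal/mol. At the saddle point N4-C1 measures 1.97 Å (bond order 0.43) and N9-C3 measures 2.42 Å (bond order 0.18). 28%: so far, on the mean, the two forming bonds have come at the saddle point; over 158 steps of the class, computed alike, the median is 30%, and the middle eight tenths run from 28% to 32%: this step lies at the lower edge of that span, within a point of its end. Cut in two at their median reaction energy, -51.5 kcal/mol, these steps stand so: the more downhill half has its saddle points at a median of 29%, the other half at 30%: within a point of each other: in this class the two halves do not part; this step is of the less downhill half. Over 87 classes computed alike the classes' saddle points lie at a median of 27% in the most downhill third of the classes, by their median reaction energies (-107.9 kcal/mol to -31.5 kcal/mol), of 39% in the middle third and of 51% in the third at the uphill end (-9.5 kcal/mol to +39.7 kcal/mol); this step's class, at -51.5 kcal/mol, stands in the first third; for related steps textbooks know this direction, the more downhill the earlier the saddle point, as the Hammond postulate. Within 2 points of the median of this step's class: there lie eight of ten or more of its steps, and so much a next step of the class has to allow for.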